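In `CCC/[C:3](C)=[S+:1]/[O-:7]`, C3 carries a methyl group and a propyl group, holds no hydrogen, and is doubly bonded to S1. S1 carries O7 as its only other neighbour. As drawn, S1 has a positive formal charge and O7 a negative one, and the propyl group stands trans to O7 across the double bond. The other molecule, `FC(F)(F)[C:4]#[CH:2]`, is a terminal acetylene: C2 carries one hydrogen, C4 carries the trifluoromethyl group, and a triple bond joins these two carbons. The reacting atoms therefore bear two alkyl groups at one end of the first molecule, a bare oxygen at its other end, a hydrogen on one alkyne carbon and the trifluoromethyl group on the second.

The whole change is written `CCC/[C:3](C)=[S+:1]/[O-:7].FC(F)(F)[C:4]#[CH:2]>>CCC[C@@:3]1(C)[S:1][O:7][CH:2]=[C:4]1C(F)(F)F`. Two bonds form in this step. The new bond C3-C4 joins the alkyl-bearing carbon to the carbon with the trifluoromethyl group, and the new bond O7-C2 joins the oxygen to the carbon with the hydrogen. C3-S1 drops to a single bond, and C4-C2 drops to a double bond. S1 and O7 remain bonded to each other, and the product has neither of their formal charges.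

The product, `CCC[C@@:3]1(C)[S:1][O:7][CH:2]=[C:4]1C(F)(F)F`, is a five-membered ring of one sulfur, one oxygen and three carbons. Going round it, C3 is bonded to S1, S1 to O7, O7 to C2, C2 to C4, and C4 to C3. The methyl and propyl groups stay on C3, which is a stereocentre in the product, drawn with a single configuration. The trifluoromethyl group stays on C4, the ring carbon next to C3. The hydrogen stays on C2, the ring carbon next to O7.

As drawn, this reaction is a 1,3-dipolar cycloaddition of a sulfine (a thiocarbonyl oxide) to an alkyne; a card of that class is counted over 33 such reactions that we have computed ourselves, each with a path that joins its two ends; all of them are computed here along the path that bonds the substituted carbon of the alkyne to the carbon end of the dipole, and vary in the group trans to the oxygen on the thiocarbonyl S-oxide's methyl-bearing carbon and in the group on the triple bond. The level is ωB97M-V/def2-TZVP//B3LYP-D3(BJ)/def2-SVP in the gas phase, the energies are electronic, and a barrier counts from the separated molecules. On the card the middle eight tenths of the barriers run from 17.0 kcal/mol to 23.7 kcal/mol, around a median of 19.5 kcal/mol. As an estimate for a member left out, the median of the others has a mean absolute error of 1.9 kcal/mol; for 64% of the members it lies within two kcal/mol. For this reaction the estimate, the median of the other members, is 19.5 kcal/mol. The barrier from the calculation itself is 19.5 kcal/mol. Against the card's middle eight tenths this barrier lies inside the span. The estimate came out exactly right, to the tenth; the card's mean error is 1.9 kcal/mol. At the saddle point, C3-C4 measures 2.32 Å to 2.54 Å in eight of ten of the card's reactions, 2.42 Å by the card's estimate and 2.40 Å in the calculation; O7-C2 measures 1.90 Å to 2.04 Å in eight of ten of the card's reactions, 1.97 Å by the card's estimate and 1.98 Å in the calculation. The saddle point is early, judged by how far the bond changes have come.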